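`C[N:7]1[C:6](=[O:2])[C:5](=O)[C:8](OC(F)(F)F)=[C:1]1C(F)(F)F>>C/[N:7]=[C:1](\C(F)(F)F)[C:8](OC(F)(F)F)=[C:5]=O.[C-:6]#[O+:2]`

`CC(=O)N(C)[C:8]1=[C:1](C(F)(F)F)[N:7](C)[C:6](=[O:2])[C:5]1=O>>CC(=O)N(C)[C:8](/[C:1](C(F)(F)F)=[N:7]/C)=[C:5]=O.[C-:6]#[O+:2]`

The two reactions shown share their class: either one, taken from left to right as drawn, is a loss of carbon monoxide from a pyrrole-2,3-dione to an imidoylketene.

One group on C8 separates the two reactions: the trifluoromethoxy member carries a trifluoromethoxy group there, bound through its oxygen, and the acetyl(methyl)amino member carries an acetyl(methyl)amino group, bound through its nitrogen. The left-hand side of each reaction is a single molecule, a five-membered ring of N7, C6, C5, C8 and C1, with a methyl group on N7, a carbonyl oxygen on C5, O2 on C6 and a trifluoromethyl group on C1. The right-hand side of each holds two molecules: carbon monoxide, made up of C6 and O2, and the open-chain imidoylketene, in which N7, C1, C8 and C5 are linked in that order. The bond changes are the same in both members. N7-C6 breaks and C6-C5 breaks, and the ring is gone. N7-C1 rises to a double bond, C5-C8 rises to a double bond, and C8-C1 drops to a single bond. C6-O2 is drawn double on the left-hand side and triple on the right-hand side. No pair of atoms unbonded on the left-hand side is bonded on the right-hand side. On both sides of each reaction the varied group sits directly on C8, an atom whose bonds change, with C1 and C5 as its neighbours.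

The four reaction energies are computed at B3LYP-D3(BJ)/def2-SVP for the gas phase; either member's reaction energy is a difference between the separate, relaxed molecules of the two sides: right-hand side less left-hand side; lower means more negative or less positive, and a lower member is named only where the two differ by more than 1.0 kcal/mol; neither kind of energy has structures of its own: structures and harmonic frequencies are those of B3LYP-D3(BJ)/def2-SVP; free energy is meant at 298.15 K, with each molecule as an ideal gas at 1 atm; one molecule ends as two in both reactions: translation and rotation are gained at the cost of vibration, a gain of entropy that the free energy counts and the electronic energy does not.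

In electronic energy the reaction energy of the trifluoromethoxy member is 43.4 kcal/mol and that of the acetyl(methyl)amino member 39.7 kcal/mol; the difference comes to 3.7 kcal/mol, and the lower value belongs to the acetyl(methyl)amino member.

The trifluoromethoxy member's reaction energy in free energy amounts to 27.3 kcal/mol, the acetyl(methyl)amino member's to 22.6 kcal/mol, so that the acetyl(methyl)amino member lies 4.7 kcal/mol lower.

On paper, the acetyl(methyl)amino member's reaction forwards and the trifluoromethoxy member's backwards add up to an exchange, whose energy is the acetyl(methyl)amino member's reaction energy less the trifluoromethoxy member's.

As the kind of energy changes, the trifluoromethoxy member's reaction energy shifts by -16.1 kcal/mol, the acetyl(methyl)amino member's by -17.1 kcal/mol; the difference reads -3.7 kcal/mol in electronic energy and -4.7 kcal/mol in free energy and so changes by 1.0 kcal/mol.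

From 158 reactions of this class 252 pairs were formed and counted: a reaction energy shifts by 16.5 kcal/mol in the median, a difference by 0.4 kcal/mol (sizes only); eight in ten differences change by 0.9 kcal/mol at most; for the 196 pairs that can be ranked in electronic energy, the ranking in free energy is the same in 190, reversed in none and too close to call in 6; this pair is one of the pairs counted for the class.

Given a further pair from this class, the difference in electronic energy is kept as the estimate in free energy, with 0.9 kcal/mol either way covering eight cases out of ten; in 190 of the 196 ranked pairs the lower member stays the same; a difference changes by 0.4 kcal/mol in the median, a reaction energy on its own shifts by 16.5 kcal/mol: at least twice as much; agreement between the two settings is counted; the accuracy of the harmonic treatment is a separate matter.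

This pair's own difference changes by 1.0 kcal/mol between the two settings, outside the rule's 0.9 kcal/mol; and the acetyl(methyl)amino member keeps the lower reaction energy from electronic energy to free energy.

How often such an estimate holds was counted on some computed cases of the class; for further cases it may hold less often.

On the same geometries the more reliable ωB97M-V/def2-TZVP gives electronic reaction energies of +33.3 kcal/mol for the trifluoromethoxy member and +30.1 kcal/mol for the acetyl(methyl)amino member.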